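At the reactant end of the path two separate molecules stand side by side, `[CH:7]#[N+:8][NH-:6]` and `CCO[C:3](C)=[CH2:5]`. The three-atom partner is a chain C7, N8, N6. As drawn, C7 carries one hydrogen and is triply bonded to N8, N8 bears a formal positive charge, and N6 carries one hydrogen and a formal negative charge. The other partner is an alkene, C3 doubly bonded to C5. C3 holds a methyl group and an ethoxy group, while C5 is an unsubstituted methylene end.

The product is `CCO[C@@:3]1(C)[CH:7]=[N:8][NH:6][CH2:5]1`, a ring of five atoms as drawn. Reading the two sides against each other gives the bonds that change. C7-C3 forms and N6-C5 forms, so two new bonds join the ends of the chain to the two alkene carbons. C3-C5 drops to a single bond. C7-N8, a triple bond in the reactant, is a double bond in the product. The formal charges on N8 and N6 are gone in the product, and C3 has become a stereocentre with four different neighbours.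

The reacting atoms C3, C5, N6, N8 and C7 close a ring of five atoms at the transition state. Several questions remain open. How high is the climb? Where on the path does the transition state lie? Do the bond changes come in one stage or in several?

Two conventions are needed to follow the path. For the energies, unless something else is named, an energy here is an electronic energy at B3LYP-D3(BJ)/def2-SVP in the gas phase, and a barrier is counted from the complex of the two partners. For the bonds, the bond orders are of Wiberg's kind, in the IAO basis.

The place to look at the start is the pair of gaps between the chain ends and the alkene carbons: at 1% of the stretch of the path in which the bonds change the electronic energy at B3LYP-D3(BJ)/def2-SVP in the gas phase is 9.8 kcal/mol above the complex of the two partners, with C7-C3 at 2.60 Å (bond order 0.06), N6-C5 at 2.68 Å (0.05).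

Next comes the question of the top of the profile. In the calculation the transition state lies at 34% of the stretch of the path in which the bonds change, and judged by how far the bond changes have come, the transition state is early. The two gaps at the top deserve a look of their own: at 34% of the stretch of the path in which the bonds change the electronic energy at B3LYP-D3(BJ)/def2-SVP in the gas phase is 16.9 kcal/mol above the complex of the two partners, with C7-C3 at 2.21 Å (bond order 0.30), N6-C5 at 2.39 Å (0.27). Counted as a climb, this is a barrier of 16.9 kcal/mol in electronic energy above the complex of the two partners at B3LYP-D3(BJ)/def2-SVP in the gas phase. A single-point energy on the same geometries yields a barrier of 18.5 kcal/mol in electronic energy above the complex of the two partners at ωB97M-V/def2-TZVP//B3LYP-D3(BJ)/def2-SVP in the gas phase.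

How do the two new bonds proceed beyond the top? The computed bond orders locate each midpoint: C7-C3 reaches half of its change at 47% of the stretch of the path in which the bonds change, and N6-C5 reaches half of its change at 52% of that stretch. As for the number of stages, along the path the bonds change in one stage.

What remains to inspect is the product end, where the ring atoms have come within bonding distance: at 96% of the stretch of the path in which the bonds change the electronic energy at B3LYP-D3(BJ)/def2-SVP in the gas phase is 32.0 kcal/mol below the complex of the two partners, with C7-C3 at 1.59 Å (bond order 0.93), N6-C5 at 1.73 Å (0.90).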